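`CC(C)/[CH:1]=[S+:6]/[O-:8].c1csc([C:5]#[CH:9])c1>>CC(C)[C@@H:1]1[S:6][O:8][CH:9]=[C:5]1c1cccs1`

`CC(C)/[CH:1]=[S+:6]/[O-:8].C[C:5]#[CH:9]>>CC(C)[C@@H:1]1[S:6][O:8][CH:9]=[C:5]1C`

Each of the two reactions drawn here, read from left to right, is a 1,3-dipolar cycloaddition of a sulfine (a thiocarbonyl oxide) to an alkyne.

Both reactions start from the same sulfine, and both join it to a terminal alkyne through the same atoms. In the sulfine, C1 carries an isopropyl group and one hydrogen and is doubly bonded to S6, which bears a formal positive charge; S6 is bonded to O8, which bears a formal negative charge. In the alkyne, C5 and C9 are joined by a triple bond, and C9 carries a hydrogen. In both reactions, two new bonds form: C1-C5 and O8-C9. None of the drawn bonds breaks outright. C1-S6 drops to a single bond, and C5-C9 goes from a triple bond to a double bond. The one group that is changed stands directly on C5, an atom that acquires a new bond. In the 2-thienyl member it is a thiophene ring, attached through the ring carbon next to the ring sulfur; in the methyl member, where the alkyne is propyne, it is a methyl group. Each product is an uncharged five-membered ring of C1, S6, O8, C9 and C5, with the isopropyl group on C1 and the varied group on C5.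

Gaps of 1.0 kcal/mol or less are left uncalled; the geometries come from the gas phase for both media; either member's barrier starts from the separated molecules; all barriers here are electronic energies from one level, B3LYP-D3(BJ)/def2-SVP.

The 2-thienyl member's barrier stands at 9.8 kcal/mol and the methyl member's at 13.8 kcal/mol in the gas phase, a gap of 4.0 kcal/mol with the 2-thienyl member as the lower.

The barriers in a conductor-like polarizable continuum model of toluene are 12.0 kcal/mol for the 2-thienyl member and 15.3 kcal/mol for the methyl member: the two lie 3.3 kcal/mol apart, and the 2-thienyl member has the lower barrier.

With the change of medium the 2-thienyl member's barrier moves by +2.2 kcal/mol and the methyl member's by +1.5 kcal/mol; the gap, the methyl member's barrier less the 2-thienyl member's, goes from +4.0 kcal/mol to +3.3 kcal/mol: a move of 0.7 kcal/mol.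

Taking the counted pairs of the class together, 562 pairs of 457 reactions, a single barrier moves by a median of 1.6 kcal/mol, the gap of a pair by a median of 0.2 kcal/mol, signs left aside; eight of ten gaps keep within 0.5 kcal/mol; where the gap is called in the gas phase, in 276 pairs, the order holds in the conductor-like model of toluene in 243, turns in none and is too close to call in 33; the count holds this pair too.

For a further pair of this class, the gap in the conductor-like model of toluene is usually found within 0.5 kcal/mol of the gap in the gas phase; the barriers themselves move at least twice as far: 1.6 kcal/mol in the median against 0.2 kcal/mol; these numbers are on the change of medium alone, not on how true the continuum model is.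

The gap of this pair moves by 0.7 kcal/mol, which lies beyond the 0.5 kcal/mol of eight in ten; and the order stands: the lower barrier is the 2-thienyl member's in the gas phase and in the conductor-like model of toluene.

How often such an estimate holds was counted on some computed cases of the class; for further cases it may hold less often.

The def2-SVP basis is too small for the bonds of oxidised sulfur. On the same geometries the more reliable ωB97M-V/def2-TZVP gives gas-phase barriers of 21.9 kcal/mol for the 2-thienyl member and 24.5 kcal/mol for the methyl member.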